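`CS[C:1](=[S:2])[O:6][C@H:7](C(C)=O)[CH2:8]c1ccccc1`

C8 carries the phenyl group and the hydrogen H8, and it is joined to C7. C7 carries the acetyl group and the oxygen O6. O6 is bonded to C1, and C1 holds the doubly bonded sulfur S2 and a methylthio group. The reaction as drawn is `CS[C:1](=[S:2])[O:6][C@H:7](C(C)=O)[CH2:8]c1ccccc1>>CS[C:1]([SH:2])=[O:6].CC(=O)/[CH:7]=[CH:8]\c1ccccc1`. As drawn, from left to right, this step is a Chugaev elimination.

Which bonds are at stake? As drawn, S2 takes H8 from C8: H8-S2 forms, H8-C8 breaks and C7-O6 breaks. C8-C7 rises to a double bond, O6-C1 rises to a double bond, and C1-S2 drops to a single bond. At the transition state the reacting atoms form a ring of six atoms.

What should the groups on C7 and C8 do to this? The forecaster reasoned that the phenyl group on C8 would ease the stretching of H8-C8. The forecaster expected the acetyl group on C7 to hinder the loss of O6. It reasoned that H8-C8 should change before C7-O6, within one stage and with no intermediate. The forecaster argued that conjugation in the enone should keep the transition state from coming late, so it expected a central one. The forecaster thought the phenyl and acetyl groups should together hold the barrier down.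

How do the atoms stand on the way up? Energies are given in electronic energy at B3LYP-D3(BJ)/def2-SVP in the gas phase, unless something else is named, and a barrier is counted from the minimum at the reactant end of the path, and the bond orders are of Wiberg's kind, in the IAO basis. The atoms to watch are H8 and O6. In the calculation, at 26% of the stretch of the path in which the bonds change the electronic energy at B3LYP-D3(BJ)/def2-SVP in the gas phase is 36.5 kcal/mol above the minimum at the reactant end of the path, with H8-S2 at 2.10 Å (bond order 0.09), H8-C8 at 1.11 Å (0.82), C7-O6 at 1.79 Å (0.66).

Where does the transition state lie? The transition state lies at 56% of the stretch of the path in which the bonds change. The blind forecast that the transition state would be central holds: judged by how far the bond changes have come at the transition state, 43% on average (under 40% early, over 60% late), the transition state is central; the per cent of the stretch says where it lies on the way, which is another measure.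

How high is this saddle point? The calculation gives a barrier in electronic energy above the minimum at the reactant end of the path at ωB97M-V/def2-TZVP//B3LYP-D3(BJ)/def2-SVP in the gas phase that comes to 51.0 kcal/mol, beside a barrier in electronic energy above the minimum at the reactant end of the path at B3LYP-D3(BJ)/def2-SVP in the gas phase that comes to 43.2 kcal/mol. The blind forecast of 36.0 kcal/mol for the barrier in electronic energy above the minimum at the reactant end of the path at B3LYP-D3(BJ)/def2-SVP in the gas phase came out 7.2 kcal/mol too low.

Do the bonds change together or one after the other? The blind forecast that the path would run in one stage holds: along the path the bonds change in one stage.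

In what sequence do the two breaking bonds move? C7-O6 reaches half of its change at 46% of the stretch of the path in which the bonds change, and H8-C8 reaches half of its change at 64% of that stretch. The blind forecast that H8-C8 would change before C7-O6 along the path does not hold: along the path H8-C8 lags behind C7-O6.

And the new bond to sulfur, H8-S2? Along the path C7-O6 changes before H8-S2.

What has become of the ring atoms towards the close of the stretch? The atoms to follow now are H8 and S2. On the computed path, at 95% of the stretch of the path in which the bonds change the electronic energy at B3LYP-D3(BJ)/def2-SVP in the gas phase is 25.9 kcal/mol above the minimum at the reactant end of the path, with H8-S2 at 1.36 Å (bond order 0.89), H8-C8 at 1.89 Å (0.06), C7-O6 at 2.32 Å (0.04). The point at 95% of that stretch is not the path's end: its energy stands 18.2 kcal/mol above the minimum at the product end of the path. The calculation assigns the step a reaction energy in electronic energy between the minima at the two ends of the path at B3LYP-D3(BJ)/def2-SVP in the gas phase that comes to 7.7 kcal/mol.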